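`[NH:6]=[CH2:3].[H]/N=[C:7]1\C[CH:8]1[NH:9]C`

In the ring molecule an imino group sits on C7 and a methylamino group on C8, and the second molecule bears hydrogens alone on C3 and N6: `[NH:6]=[CH2:3].[H]/N=[C:7]1\C[CH:8]1[NH:9]C>>[H]/N=[C:7](\C/[CH:8]=[N:9]/C)[CH2:3][NH2:6]`. In this step a carbon-carbon bond forms, a hydrogen-nitrogen bond forms, a carbon-carbon bond breaks, a hydrogen-nitrogen bond breaks, a carbon-nitrogen single bond becomes a double bond and a carbon-nitrogen double bond becomes a single bond; the steps of its class, steps that start from two molecules, taken from a public data set and computed anew, all share this pattern of bonds between the same elements. The class takes in which changing bonds share an atom and leaves out all else in a structure; in size the members go up to 10 non-hydrogen atoms. One molecule is methanimine, with two hydrogens on C3 and one on N6. The other is a three-membered carbon ring of C7, C8 and an unlabelled methylene carbon; C8 also bears one hydrogen, and N9 bears the methyl group and H9. The imino nitrogen on C7 bears a hydrogen of its own. C3-C7 forms. C7-C8 breaks and the ring opens. N9-H9 breaks and N6-H9 forms. C8-N9 rises to a double bond and C3-N6 drops to a single bond. At the saddle point the reacting atoms C3, N6, H9, N9, C8 and C7 form a ring of six atoms. The open-chain product has C7 bonded to the methylene carbon C3, which bears the amino nitrogen N6 with its two hydrogens; C8 is an imine carbon with one hydrogen, and N9 is its imine nitrogen with the methyl group. One level throughout, B3LYP-D3(BJ)/def2-SVP, gas phase, geometries and harmonic frequencies included; in this class two molecules meet at the saddle point; each barrier is taken from the separated molecules. The zero-point energy is the vibrational energy left at absolute zero; the saddle point's share less the starting point's is added to the electronic barrier. This step's barrier is 25.3 kcal/mol in electronic energy and 25.7 kcal/mol with zero-point energy: a correction of +0.4 kcal/mol. 91 steps of the class are counted: their median correction is -1.6 kcal/mol, and four of five run from -3.0 kcal/mol to -0.1 kcal/mol; this step's correction lies over that range. Taking 1.6 kcal/mol off the electronic barrier of each of these steps gave the one with zero-point energy to within 1.5 kcal/mol in at least four cases in five: the margin to keep. Here: 23.7 kcal/mol with the median correction, 25.7 kcal/mol by the calculation: 2.0 kcal/mol apart, outside the margin. B3LYP-D3(BJ)/def2-SVP puts this step's electronic barrier too low: on the same geometries ωB97M-V/def2-TZVP gives 35.4 kcal/mol.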